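As drawn in `COC[C@@H:3](C)/[CH:2]=[CH:5]\[CH:6]=[CH2:8]>>COC/[C:3](C)=[CH:2]/[CH:5]=[CH:6]\[CH3:8]`, the reacting carbon C3 is a stereocentre with four different attachments: a methyl group, a methoxymethyl group, the hydrogen H3 and the diene chain that starts at C2. As drawn, from left to right, this step is a [1,5]-sigmatropic hydrogen shift.

The reactant is an open-chain ether with no ring. Its oxygen joins a methyl group to a methylene carbon, and that methylene carbon stands on C3, so the oxygen is two bonds away from the reacting carbon. No bond to oxygen stands among those that change. The four carbons C2, C5, C6 and C8 make up a conjugated diene, with double bonds drawn between C2 and C5 and between C6 and C8, and a single bond drawn between C5 and C6. C2, C5 and C6 each carry one hydrogen, and C8 is a methylene end with two hydrogens. The double bond C2-C5 is drawn with C3 and C6 cis.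

The hydrogen H3 changes partner between the two ends of the five-carbon chain C3, C2, C5, C6, C8: the bond C3-H3 breaks and the new bond C8-H3 forms. In the same step, C3-C2 rises to a double bond, C5-C6 rises to a double bond, C2-C5 drops to a single bond and C6-C8 drops to a single bond. In the product, C3 is an alkene carbon bearing the methyl and methoxymethyl groups, with no stereocentre left in the molecule, and C8 is a methyl group on C6. C2 and C8 stand cis across the new double bond C5-C6, and the methoxymethyl group stands trans to C5 across the new double bond C3-C2.

Counted from the reactant at its lowest located minimum; in this class one molecule passes through the saddle point; all at B3LYP-D3(BJ)/def2-SVP in the gas phase, the geometries and harmonic frequencies too. Vibrations keep half a quantum each even at absolute zero: the zero-point energy; its change on the way to the saddle point goes into the barrier. The barrier goes from 35.0 kcal/mol in electronic energy to 32.1 kcal/mol with zero-point energy: by -2.9 kcal/mol. 610 reactions of the class are counted: their median correction is -3.0 kcal/mol, and four of five run from -3.5 kcal/mol to -2.4 kcal/mol. Taking 3.0 kcal/mol off the electronic barrier of each of these reactions gave the one with zero-point energy to within 0.6 kcal/mol in at least four cases in five: the margin to keep. Here: 32.0 kcal/mol with the median correction, 32.1 kcal/mol by the calculation: 0.1 kcal/mol apart, inside the margin.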